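`Br[C:2]#[N+:5][O-:8].Cc1cccc(/[CH:9]=[N:1]/C)c1>>Cc1cccc([C@@H:9]2[O:8][N:5]=[C:2](Br)[N:1]2C)c1`

`[CH:2]#[N+:5][O-:8].Cc1cccc(/[CH:9]=[N:1]/C)c1>>Cc1cccc([C@@H:9]2[O:8][N:5]=[CH:2][N:1]2C)c1`

Read from left to right, both reactions drawn here are of one class: each is a 1,3-dipolar cycloaddition of a nitrile oxide to an imine.

The single change between the two structures sits on C2 of the nitrile oxide: the bromo member has a bromine atom there, the hydrogen member a hydrogen atom. Everything else in the drawings is the same. The nitrile oxide is a short chain of C2, N5 and O8, with a triple bond between C2 and N5, a formal plus charge on N5 and a formal minus charge on O8. The partner in both members is one imine: N1 carries a methyl group and is double-bonded to C9, and C9 carries a hydrogen atom and a benzene ring with a methyl group in the meta position. Two bonds form, C2-N1 and O8-C9. C2-N5 goes from a triple bond to a double bond, and N1-C9 drops to a single bond. No atom leaves either molecule. The changed group stands directly on C2, an atom that gains a new bond. Each product is a ring of five atoms, running O8, N5, C2, N1, C9, with a double bond between N5 and C2. In that ring, N1 keeps its methyl group and C9 its benzene ring, while C2 keeps its bromine atom in the bromo member and its hydrogen atom in the hydrogen member.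

The zero of both barriers is the separated molecules; every barrier below is computed at B3LYP-D3(BJ)/def2-SVP in the gas phase; each structure is optimised at B3LYP-D3(BJ)/def2-SVP, and the harmonic frequencies are computed on it at the same level; which barrier is the lower is said only for gaps over 1.0 kcal/mol; a free energy here means 298.15 K and an ideal gas at 1 atm for every molecule; from two separated molecules a barrier in free energy also counts the free motion that is lost when the two move as one at the saddle point, which the electronic energy leaves out.

The bromo member's barrier stands at 3.6 kcal/mol and the hydrogen member's at 8.6 kcal/mol in electronic energy; the bromo member's is the lower by 5.0 kcal/mol.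

In free energy one finds a barrier of 15.3 kcal/mol for the bromo member and of 20.4 kcal/mol for the hydrogen member; between the two lies a gap of 5.1 kcal/mol, the bromo member being the lower.

Going from electronic energy to free energy, the barrier of the bromo member moves by +11.7 kcal/mol, that of the hydrogen member by +11.8 kcal/mol; the gap, the hydrogen member's barrier less the bromo member's, goes from +5.0 kcal/mol to +5.1 kcal/mol: a move of 0.1 kcal/mol.

Across 70 counted pairs of 61 reactions in this class, 13.1 kcal/mol is the median size of a barrier's move and 0.8 kcal/mol that of a gap's; eight of ten gaps move by 1.5 kcal/mol or less; of the 59 pairs whose gap is called in electronic energy, the order in free energy is the same in 46, the reverse in none and too close to call in 13; this pair is one of those counted.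

With a further pair of the class in view, carry the gap over from electronic energy to free energy unchanged and allow 1.5 kcal/mol, which covers eight cases of ten; the barriers themselves move at least twice as far: 13.1 kcal/mol in the median against 0.8 kcal/mol; these numbers are on the change of the kind of energy alone, not on how true the harmonic treatment is.

With 0.1 kcal/mol, the move of this pair's gap lies within the allowance of 1.5 kcal/mol; the order of the two holds, with the bromo member the lower in electronic energy as in free energy.

How often such an estimate holds was counted on some computed cases of the class; for further cases it may hold less often.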